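The 3-cyanophenyl member: `N#Cc1cccc([C@@H:9]2[CH2:4][C:1](=O)[O:3]2)c1>>N#Cc1cccc([CH:9]=[O:3])c1.O=[C:1]=[CH2:4]`

The propyl member: `CCC[C@H:9]1[CH2:4][C:1](=O)[O:3]1>>CCC[CH:9]=[O:3].O=[C:1]=[CH2:4]`

One class holds both reactions shown: taken from left to right as drawn, either one is a [2+2] cycloreversion of a beta-lactone to a ketene and a carbonyl compound.

What stays the same in both reactions: the left-hand side is one molecule, a beta-lactone, its four-membered ring running C1, C4, C9, O3 and back to C1, with a carbonyl oxygen on C1 outside the ring. The right-hand side is two separate molecules: the ketene, made of C4, C1 and that carbonyl oxygen, and an aldehyde, which holds C9 and O3. Now the bonds, once for both members. C4-C9 breaks. O3-C1 breaks. That removes the ring, and no bond joins the two molecules on the right. New on the right-hand side: C4-C1 rises to a double bond, and C9-O3 rises to a double bond.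

The one changed group sits on C9. The 3-cyanophenyl member has a 3-cyanophenyl group there, the propyl member a propyl group. Note for later: on both sides each group is attached directly to an atom whose bonds change, to the ring carbon C9 on the left and to the aldehyde carbon C9 on the right. The cyano group of the 3-cyanophenyl member is further off, on the phenyl ring at the position meta to C9.

A reaction energy is, for both members, the difference between the separate, relaxed molecules of the two sides, left-hand side subtracted from right-hand side; the four reaction energies are computed at B3LYP-D3(BJ)/def2-SVP for the gas phase; a difference of 1.0 kcal/mol or less is too close to call; above that, the lower reaction energy is the more negative or less positive one; the same structures, optimised at B3LYP-D3(BJ)/def2-SVP, are used for both kinds of energy, and the harmonic frequencies come from that level; free energy is meant at 298.15 K, with each molecule as an ideal gas at 1 atm; both reactions split one molecule into two; the entropy gained with the new free motion enters only the free energy, with a minus sign.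

Taken in electronic energy, the reaction energy is 27.1 kcal/mol in the 3-cyanophenyl member's case and 30.9 kcal/mol in the propyl member's: the 3-cyanophenyl member is lower in reaction energy by 3.8 kcal/mol.

For the reaction energy in free energy the calculation returns 10.5 kcal/mol for the 3-cyanophenyl member and 13.0 kcal/mol for the propyl member, so that the 3-cyanophenyl member lies 2.5 kcal/mol lower.

The difference, the propyl member's reaction energy less the 3-cyanophenyl member's, is what a formal exchange would cost or give: the propyl member's reaction forwards together with the 3-cyanophenyl member's backwards.

As the kind of energy changes, the 3-cyanophenyl member's reaction energy shifts by -16.6 kcal/mol, the propyl member's by -17.9 kcal/mol; the difference reads +3.8 kcal/mol in electronic energy and +2.5 kcal/mol in free energy and so changes by 1.3 kcal/mol.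

The count for this class covers 170 pairs built from 138 reactions: signs aside, the median is 17.6 kcal/mol for a reaction energy's shift and 0.6 kcal/mol for a difference's change, and 1.1 kcal/mol bounds the change in eight pairs out of ten; of 136 pairs with a lower member in electronic energy, that member is still the lower in free energy in 124, the other one in none, and the call is too close in 12; that count includes this pair.

For one more pair from the class, the difference in electronic energy serves as the estimate in free energy, to within 1.1 kcal/mol eight times out of ten; the ranking is kept in 124 of 136 ranked pairs; one reaction energy alone shifts by 17.6 kcal/mol in the median, at least double the 0.6 kcal/mol of a difference; whether the harmonic treatment is right in itself, these counts do not say.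

This pair's own difference changes by 1.3 kcal/mol between the two settings, outside the rule's 1.1 kcal/mol; in electronic energy as in free energy, the lower reaction energy belongs to the 3-cyanophenyl member.

How often such an estimate holds was counted on some computed cases of the class; for further cases it may hold less often.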